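At the reactant end of the path stand two molecules, `COC(=O)[C:8]#[N+:7][S-:4]` and `COC[C:6]1=[CH:5]CCC1`. The ester group stands on C8, and C8 is joined by a triple bond to N7. N7 carries the formal positive charge and is bonded to S4, which carries the formal negative charge. So the chain C8, N7, S4 has two ends, C8 and S4. The other molecule is a ring of five carbons with one double bond in it. That double bond joins C6, which bears the methoxymethyl group, to C5, which bears one hydrogen. The three methylene groups of the ring stand apart from the bonds that change.

Across the arrow lies `COC[C@@:6]12CCC[C@@H:5]1[S:4][N:7]=[C:8]2C(=O)OC`. This molecule has two five-membered rings that share one bond, one ring all carbon, the other holding sulfur and nitrogen. Two bonds form, C8-C6 and S4-C5. C6-C5 drops to a single bond, and C8-N7 is drawn double in place of triple. The formal charges on N7 and S4 are gone. C6 now has four carbon neighbours: C8, C5, a ring methylene and the carbon of the methoxymethyl group. The hydrogen stays on C5, and the ester group stays on C8. As drawn, from left to right, this step is a 1,3-dipolar cycloaddition of a nitrile sulfide to an alkene.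

Energies and bond orders come in from here on. What follows is electronic energy at B3LYP-D3(BJ)/def2-SVP in the gas phase wherever nothing else is named, with each barrier counted from the complex of the two partners. The bond orders are of Wiberg's kind, in the IAO basis and the charges are IAO charges. The atoms to look at are C8 and C6 on one side, S4 and C5 on the other. At 3% of the stretch of the path in which the bonds change the electronic energy at B3LYP-D3(BJ)/def2-SVP in the gas phase is 6.9 kcal/mol above the complex of the two partners, with C8-C6 at 2.65 Å (bond order 0.05), S4-C5 at 3.00 Å (0.06).

Where does the transition state lie? The transition state lies at 30% of the stretch of the path in which the bonds change.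

How high does it stand? The climb comes out as an 11.3 kcal/mol barrier in electronic energy above the complex of the two partners at B3LYP-D3(BJ)/def2-SVP in the gas phase. Beside it stands a 13.4 kcal/mol barrier in electronic energy above the complex of the two partners at ωB97M-V/def2-TZVP//B3LYP-D3(BJ)/def2-SVP in the gas phase.

How far have the bond changes come at the transition state? Judged by how far the bond changes have come at the transition state, 26% on average (under 40% early, over 60% late), the transition state is early; the per cent of the stretch says where it lies on the way, which is another measure. Along the path the bonds change in one stage.

Back to C8 and C6, and to S4 and C5. At 30% of the stretch of the path in which the bonds change the electronic energy at B3LYP-D3(BJ)/def2-SVP in the gas phase is 11.3 kcal/mol above the complex of the two partners, with C8-C6 at 2.27 Å (bond order 0.26), S4-C5 at 2.79 Å (0.24). At 30% of that stretch the path is not yet at its end: the energy there lies 51.2 kcal/mol above the minimum at the product end of the path. The whole path has a -39.9 kcal/mol reaction energy in electronic energy between the minima at the two ends of the path at B3LYP-D3(BJ)/def2-SVP in the gas phase. For steps of this kind the more reliable ωB97M-V/def2-TZVP puts the reaction energy about 10 kcal/mol lower than B3LYP-D3(BJ)/def2-SVP does, which would make it about -50 kcal/mol for this step.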